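`N#CC[C:3]#[N+:5][S-:7].C[C:9](C)=[N:8]C1CC1`

The bonds to make in this step are C3-C9 and S7-N8, and the drawing is `N#CC[C:3]#[N+:5][S-:7].C[C:9](C)=[N:8]C1CC1>>C[C:9]1(C)[C:3](CC#N)=[N:5][S:7][N:8]1C1CC1`. No bond is drawn as gone entirely. C9-N8 drops to a single bond, and C3-N5 is drawn triple on the left and double on the right. Partner A is `N#CC[C:3]#[N+:5][S-:7]`, which bears C3, N5 and S7, and partner B is `C[C:9](C)=[N:8]C1CC1`, which bears N8 and C9. As drawn, from left to right, this step is a 1,3-dipolar cycloaddition of a nitrile sulfide to an imine. This way round is one of two ways in which these two partners could add; calculation alone does not settle which way such partners take in an experiment.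

Now look at what surrounds the reacting atoms. A methylene carrying the cyano group stands on C3, and S7 is bonded to N5 alone. Two methyl groups sit on C9, and a cyclopropyl ring sits on N8. The product is a five-membered ring with a carbon-nitrogen double bond inside it. Is there an intermediate on the way to that ring? In the calculation, the path has a single stage.

How long are the two new bonds when the system crosses the top? The optimised structure there has C3-C9 at 2.16 Å and S7-N8 at 2.61 Å at the transition state. How does that compare with the finished ring? The product has C3-C9 measuring 1.55 Å at the product end of the path and S7-N8 measuring 1.76 Å.

To judge how far the bonds have come, a yardstick is needed: the bond orders are of Wiberg's kind, in the IAO basis and the charges are IAO charges, at B3LYP-D3(BJ)/def2-SVP. The computed structure at the top has C3-C9 with a bond order of 0.33 at the transition state and S7-N8 with a bond order of 0.26. C3-C9 stands at 35% of its change in bond order, and S7-N8 stands at 28% of its change in bond order. What has happened to the old multiple bonds by then? The same structure carries C3-N5 with a bond order of 2.08 and C9-N8 with a bond order of 1.54. Where between the two ends of the path does this point lie? Here the transition state is early, and the two forming bonds show a synchronicity of 0.88 at the transition state.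

Which partner gives electrons to the other? Start with the frontier orbitals: the gap from the HOMO of partner B to the LUMO of partner A at B3LYP-D3(BJ)/def2-SVP, 5.4 eV, is smaller than the gap from the HOMO of partner A to the LUMO of partner B at B3LYP-D3(BJ)/def2-SVP, 6.5 eV. At the top of the path, the calculation finds a net charge of 0.01 e on partner A at the transition state and a net charge of -0.01 e on partner B at the transition state. S7 carries the formal minus as drawn, and the calculation places -0.09 e on S7 at the reactant end of the path and 0.14 e on S7 at the transition state.

Now for the energies, which a synthetic chemist will want to see. Unless the sentence names something else, read every energy as free energy (harmonic, 1 atm) at ωB97M-V/def2-TZVP on geometries from B3LYP-D3(BJ)/def2-SVP in the gas phase and every barrier as measured from the complex of the two partners. How high is the climb? The calculation gives a 27.1 kcal/mol barrier at ωB97M-V/def2-TZVP//B3LYP-D3(BJ)/def2-SVP in the gas phase, in free energy (harmonic, 1 atm), above the complex of the two partners.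

What does it cost to bend each partner into shape? Here the electronic distortion energy of partner A at B3LYP-D3(BJ)/def2-SVP in the gas phase, 19.1 kcal/mol, is larger than that of partner B, 10.4 kcal/mol. Against that cost stands an electronic interaction energy of -18.8 kcal/mol between the two distorted partners at the transition state at B3LYP-D3(BJ)/def2-SVP in the gas phase.

Where does the step end? The ring lies at a reaction energy of -27.4 kcal/mol at ωB97M-V/def2-TZVP//B3LYP-D3(BJ)/def2-SVP in the gas phase, in free energy (harmonic, 1 atm), between the minima at the two ends of the path.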